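In `FC(F)(F)[C:2]([CH:1]=[CH2:3])=[CH2:9].N#C[C:8](C#N)=[CH2:4]>>N#C[C:8]1(C#N)[CH2:3][CH:1]=[C:2](C(F)(F)F)[CH2:9][CH2:4]1` two bonds have to be made, C3-C8 and C9-C4. C3 and C9 are the methylene ends of `[CH2:3]=[CH:1][C:2](=[CH2:9])C(F)(F)F`, and C2, which lies between C9 and C1, carries the trifluoromethyl group. C4 is the methylene end of `[CH2:4]=[C:8](C#N)C#N`, and its neighbour C8 carries both cyano groups. C3-C1, C2-C9 and C8-C4 each drops to a single bond, and C1-C2 rises to a double bond. The product holds a ring of six carbons: C8, C3, C1, C2, C9 and C4.

As drawn, from left to right, this step is a Diels-Alder reaction.

That settles what changes between the two ends of the step. How high is the saddle point between them, and how does its height read in each kind of energy? To fix the starting point, the level is ωB97M-V/def2-TZVP//B3LYP-D3(BJ)/def2-SVP in the gas phase, the energies are given in electronic energy and a barrier is counted from the separated molecules, unless something else is named. For this step the calculation finds a barrier of 14.7 kcal/mol at ωB97M-V/def2-TZVP//B3LYP-D3(BJ)/def2-SVP in the gas phase, in electronic energy, above the separated molecules.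

What happens once the vibrations enter the count? Zero-point energy is the next kind of energy on the way, and with it the step has a barrier of 16.1 kcal/mol at ωB97M-V/def2-TZVP//B3LYP-D3(BJ)/def2-SVP in the gas phase, in electronic energy with zero-point energy, above the separated molecules.

Does the move to enthalpy alter that picture? Enthalpy places the same saddle point at a barrier of 15.6 kcal/mol at ωB97M-V/def2-TZVP//B3LYP-D3(BJ)/def2-SVP in the gas phase, in enthalpy, above the separated molecules.

And what of free energy, with every vibration treated as harmonic? Here the step has a barrier of 28.2 kcal/mol at ωB97M-V/def2-TZVP//B3LYP-D3(BJ)/def2-SVP in the gas phase, in free energy (harmonic, 1 atm), above the separated molecules.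

The soft vibrations allow a second treatment. In the treatment of low modes after Grimme, the entropy of each vibration lies between that of a harmonic oscillator and that of a free rotor, the softer the vibration the closer to the rotor, while zero-point energy and enthalpy stay harmonic. What does this treatment give for the saddle point? The answer is a barrier of 29.3 kcal/mol at ωB97M-V/def2-TZVP//B3LYP-D3(BJ)/def2-SVP in the gas phase, in free energy (low modes after Grimme, 1 atm), above the separated molecules.

One question about the free energies is still open: what happens when the standard state is a concentration in place of a pressure? With harmonic vibrations the step has a barrier of 26.3 kcal/mol at ωB97M-V/def2-TZVP//B3LYP-D3(BJ)/def2-SVP in the gas phase, in free energy (harmonic, 1 M), above the separated molecules. With the low modes after Grimme it has a barrier of 27.4 kcal/mol at ωB97M-V/def2-TZVP//B3LYP-D3(BJ)/def2-SVP in the gas phase, in free energy (low modes after Grimme, 1 M), above the separated molecules.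

Where does the step lead, once both new bonds stand in the ring?

The step has a reaction energy of -35.4 kcal/mol at B3LYP-D3(BJ)/def2-SVP in the gas phase, in electronic energy, between the minima at the two ends of the path.

It also has a reaction energy of -39.8 kcal/mol at ωB97M-V/def2-TZVP//B3LYP-D3(BJ)/def2-SVP in the gas phase, in electronic energy, between the minima at the two ends of the path.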